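What sits on the reacting atoms of `CC(C)/[CH:8]=[S+:6]/[O-:3].O=[N+]([O-])c1ccc([C:7]#[CH:5])cc1>>CC(C)[C@H:8]1[S:6][O:3][CH:5]=[C:7]1c1ccc([N+](=O)[O-])cc1`? In the sulfur compound, C8 bears one hydrogen and an isopropyl group and is double-bonded to S6. S6 carries a formal positive charge and is bonded to O3, which carries a formal negative charge. In the terminal alkyne, C7 bears a phenyl ring with a nitro group para to the triple bond, and C5, at the other end of that triple bond, bears one hydrogen.

The step drawn here, read from left to right, is a 1,3-dipolar cycloaddition of a sulfine (a thiocarbonyl oxide) to an alkyne. This sulfine has two forms, and this step starts from the one with the larger group on carbon across from the oxygen; its barrier and reaction energy count from that form alone.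

Which new bonds does the drawing call for? C8-C7 forms, joining the carbon with the isopropyl group to the alkyne carbon with the aryl ring. O3-C5 forms, joining the oxygen to the alkyne carbon with the hydrogen.

What becomes of the multiple bonds? C8-S6 drops to a single bond. C7-C5, a triple bond in the alkyne, is a double bond in the product.

What does the product look like? It is a five-membered ring of three carbons, one sulfur and one oxygen, and S6 and O3 bear no formal charge in it. C8 is a stereocentre there, with hydrogen, the isopropyl group, S6 and C7 as its four neighbours, and it is drawn as one configuration.

Each barrier stands above the separated molecules; the geometries are those optimised in the gas phase, and a solvent model enters by single-point energies on them; the barriers told here are electronic energies, all at B3LYP-D3(BJ)/def2-SVP. For this step a barrier of 7.9 kcal/mol in the gas phase stands beside one of 9.6 kcal/mol in a conductor-like polarizable continuum model of toluene, and the shift is +1.7 kcal/mol. Across the 695 steps counted in this class, a median shift of +1.7 kcal/mol is found, and a span of +0.9 kcal/mol to +2.3 kcal/mol for eight of ten; this step is one of the counted; it lies within that span. If a further step of this class is in question, the estimate of the barrier in the conductor-like model of toluene is the value in the gas phase plus 1.7 kcal/mol, in most cases within 0.8 kcal/mol, the span's greatest distance from the median; the margin tells how well the one medium's barrier can stand in for the other's, nothing on the continuum model's accuracy. For the step at hand, 7.9 kcal/mol plus 1.7 kcal/mol gives 9.6 kcal/mol, the very value computed in the conductor-like model of toluene, to the tenth; with nothing added the gap would be 1.7 kcal/mol.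

How often such an estimate holds was counted on some computed cases of the class; for further cases it may hold less often.

A basis as small as def2-SVP describes oxidised sulfur poorly. On the same geometries the more reliable ωB97M-V/def2-TZVP gives this step a gas-phase barrier of 20.2 kcal/mol.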